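Start with the frontier orbitals of two molecules: partner A is `[CH:7]#[C:4]c1cccs1`, which bears C4 and C7, and partner B is `C[B:5](C)[Cl:1]`, which bears Cl1 and B5. The calculation places the HOMO of partner A at -6.3 eV at B3LYP-D3(BJ)/def2-SVP and the LUMO of partner A at -1.3 eV at B3LYP-D3(BJ)/def2-SVP. For the other molecule it places the HOMO of partner B at -7.8 eV at B3LYP-D3(BJ)/def2-SVP and the LUMO of partner B at -0.7 eV at B3LYP-D3(BJ)/def2-SVP.

The step as drawn is `c1csc([C:4]#[CH:7])c1.C[B:5](C)[Cl:1]>>C[B:5](C)/[CH:7]=[C:4](/c1cccs1)[Cl:1]`.

The step drawn here, read from left to right, is a haloboration of an alkyne, boron and the halogen adding to one side over four centres.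

In the drawing, C7 carries a hydrogen at the open end of the triple bond, and C4 carries the five-membered sulfur ring. B5 holds two methyl groups and Cl1. Two bonds form, C7-B5 and C4-Cl1, and one breaks, B5-Cl1. Boron ends on the hydrogen-bearing carbon, and chlorine ends on the ring-bearing carbon.

Which partner supplies electrons to the other? Charges are IAO charges and bond orders are Wiberg bond orders in the IAO basis, at B3LYP-D3(BJ)/def2-SVP. The gap from the HOMO of partner B to the LUMO of partner A at B3LYP-D3(BJ)/def2-SVP, 6.6 eV, is larger than the gap from the HOMO of partner A to the LUMO of partner B at B3LYP-D3(BJ)/def2-SVP, 5.6 eV. In the charges, partner A has given up 0.36 e of charge at the transition state, and partner B has taken up 0.36 e of charge at the transition state.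

How long are the three bonds at the saddle point? The optimised structure has C7-B5 at 1.64 Å and C4-Cl1 at 2.46 Å and B5-Cl1 at 2.07 Å at the transition state.

Do the two new bonds advance evenly, and how far has the old one gone? C7-B5 has covered 74% of the way to its product bond order. C4-Cl1 has covered 25% of the way to its product bond order, and B5-Cl1 has covered 44% of the way to its product bond order. Setting the two new bonds side by side, at the transition state, C4-Cl1 is less advanced than C7-B5, and the bond order of C7-B5 at the transition state, 0.80, is larger than that of C4-Cl1, 0.26.

Where between reactant and product does this point lie? The three forming and breaking bonds have made 48% of their change in bond order on average at the transition state, and this is a central transition state. The structure also carries a synchronicity of 0.72 at the transition state.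

Which atoms move as the saddle point is crossed? The structure has a single imaginary frequency of 229i cm-1, and of the stretching of the three forming and breaking bonds in the imaginary mode, C4-Cl1 makes up 80%.

How high is the climb to this point? Read every energy as free energy (harmonic, 1 M) at ωB97M-V/def2-TZVP on geometries from B3LYP-D3(BJ)/def2-SVP in the gas phase unless the sentence names something else, and every barrier as measured from the complex of the two partners. The calculation gives a barrier of 21.7 kcal/mol above the complex of the two partners, in free energy (harmonic, 1 M) at ωB97M-V/def2-TZVP//B3LYP-D3(BJ)/def2-SVP in the gas phase.

Where does the step end, once chlorine sits on C4 and boron on C7? The path closes with a reaction energy between the minima at the two ends of the path, in free energy (harmonic, 1 M) at ωB97M-V/def2-TZVP//B3LYP-D3(BJ)/def2-SVP in the gas phase that comes to -2.9 kcal/mol.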